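The question: which bonds must be made and broken in `C/[N:7]=[CH:1]/[CH:8]=[CH:4]\[O:9][C:2](=O)c1c(F)c(F)c(F)c(F)c1F>>C[N:7](/[CH:1]=[CH:8]\[CH:4]=[O:9])[C:2](=O)c1c(F)c(F)c(F)c(F)c1F`, and how high is the barrier of this step?

The step drawn here, read from left to right, is a 1,5-shift of an acyl group from oxygen to nitrogen.

The bond N7-C2 must form and the bond O9-C2 must break, and C2 is the atom that passes between the two ends of the chain. The reactant is an open chain, an enol ester of pentafluorobenzoic acid with an imine at the far end. Read along the chain, N7 carries a methyl group and is double-bonded to C1; C1 bears one hydrogen and is single-bonded to C8; C8 bears one hydrogen and is double-bonded to C4; C4 bears one hydrogen and is single-bonded to O9; and O9 is the ester oxygen, joined to C2. C2 is the carbonyl carbon of the acyl group, and it bears an unlabelled carbonyl oxygen and a six-membered aromatic carbon ring with five fluorine atoms. As drawn, the C8-C4 double bond is cis, with C1 and O9 on the same side of it. The N7-C1 double bond is trans, with the methyl group and C8 on opposite sides of it.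

In the same step, four further bonds change order: C1-C8 rises to a double bond, C4-O9 rises to a double bond, N7-C1 drops to a single bond and C8-C4 drops to a single bond.

The product is an amide: N7 now bears the methyl group, C1 and the acyl carbon C2, and C4 is an aldehyde carbon with O9 as its carbonyl oxygen. The new C1-C8 double bond is cis as drawn, with N7 and C4 on the same side of it.

Gas phase, electronic energies, barriers from the reactant at its lowest located minimum; the geometries come from B3LYP-D3(BJ)/def2-SVP.

This step's barrier is 12.9 kcal/mol at M06-2X/def2-TZVP and 11.8 kcal/mol at ωB97M-V/def2-TZVP: it moves by -1.1 kcal/mol.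

The 64 steps of its class computed alike show -0.8 kcal/mol in the median for that change, eight of ten between -1.8 kcal/mol and -0.5 kcal/mol: this step lies inside that span.

In eight of ten or more of these steps the class's median, added to the barrier at M06-2X/def2-TZVP, gave the barrier at ωB97M-V/def2-TZVP to within 1.0 kcal/mol: on a next step of the class computed alike allow for that much.

For this step the sum is 12.1 kcal/mol and the barrier at ωB97M-V/def2-TZVP 11.8 kcal/mol: 0.3 kcal/mol apart, within the allowance.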